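Start with the groups that flank each moving bond, taking one molecule at a time.

Here is `C1[c:1]2[c:7](-[n:5]3[c:6]4c([nH][c:4]3=O)ccc[n:2]4)[cH:3]ccc2CCC1`, molecule A. Its bond N5-C7 joins a five-membered ring, itself fused to a pyridine ring, to a benzene ring that carries a saturated six-membered ring. Around N5-C7 of molecule A, C4 bears a carbonyl oxygen, C6 belongs to a fused ring, C3 bears a hydrogen and C1 belongs to a fused ring.

Next comes `[cH:12]1[nH]c2cccc[c:9]2[c:11]1-[c:15]1[n+:14]([O-])c(-c2ccc(cc2)C)nc2[c:16]1[cH:13]ccc2`, molecule B. Here C15-C11 links a six-membered ring holding two nitrogens, fused to a benzene ring and carrying a methylphenyl group, to the five-membered ring of an indole. Of the four atoms beside the axis of molecule B, C9 belongs to a fused ring, C12 bears a hydrogen, C16 belongs to a fused ring and N14 bears an N-oxide oxygen.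

Last is `C(O)(=O)C([S:18][c:24]1[n:19](-[c:20]2[c:17]3c(cccc3)c(c[cH:23]2)C2CC2)[c:22]2c(cccn2)n1)(C)C`, molecule C. Here N19-C20 ties a five-membered ring, fused to a pyridine ring, to a naphthalene with a cyclopropyl group opposite C20. Around N19-C20 of molecule C, C24 bears a sulfur substituent, C22 belongs to a fused ring, C17 belongs to a fused ring and C23 bears a hydrogen. That sulfur leads on to a carbon holding two methyl groups and a carboxylic acid.

Now your question: how do the three barriers rank?

In each the step is a turn around the bond linking two aromatic rings, through the flat form. Picture each pair of rings being pressed toward one shared surface, with every edge of one ring going by an edge of the other. The energies and coordinates were taken from the neural network potential OrbMol v2. Begin by reading off who meets whom at the top.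

At the transition state C6 of molecule A faces C3 and C4 faces C1. Where C6 of molecule A passes C3, N2···H3 closes to 1.98 Å at the transition state. The twist of one ring against the other of molecule A reads 8° at the saddle, against about 65° at the start and about 75° at the end.

Turn now to the indole and its partner. Going through the plane brings C16 of molecule B past C12 and N14 past C9. Where C16 of molecule B passes C12, the nearest approach is H13···H12 at 1.76 Å. The twist about C15-C11 of molecule B moves from about 55° through 9° in the transition structure to about 55°.

The third drawing brings its sulfur into the passage. Going through the plane brings C24 of molecule C past C23 and C22 past C17. Where C24 of molecule C passes C23, the nearest approach is S18···H23 at 2.16 Å. The angle between the two ring planes of molecule C reads 5° at the saddle point, against about 75° at the start and about 75° at the end.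

The potential approximates ωB97M-V in def2-TZVPD. With those pictures in hand, turn to the energies.

Gas-phase electronic energy is meant, counted from the starting minimum. The calculation returns a climb of 21.8 kcal/mol to the saddle point for molecule A and a saddle point 12.8 kcal/mol above the start for molecule B. Alongside them stands a climb of 28.0 kcal/mol to the saddle point for molecule C. One starting conformer of each molecule was followed. End minus start of molecule A comes to 0.5 kcal/mol, and the two count as level. The barriers rise in the order molecule B, molecule A, molecule C. The end minus the start of molecule B comes to 0.1 kcal/mol, and the two count as level. The methylphenyl group and the cyclopropyl group both sit away from the moving bonds. The molecules differ in more than the groups beside the axis. End minus start of molecule C is 0.5 kcal/mol, too little to call one the lower. A single way over the top was located per molecule, and more may exist.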